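Notes to self on this hydrogen shift. Start from the drawing of the reactant, `N#C[C@H]1[O:8][C@H:9]2C[C@@H:6]12`. O8 is bonded to C9 and to the carbon that carries the cyano group. C9 carries H9 and is bonded to C6 and to an unlabelled methylene carbon; that methylene is also bonded to C6, so these three carbons make a three-membered ring. C6 in turn is bonded to the cyano-bearing carbon, which closes a four-membered ring through O8 and C9. The two rings share the C9-C6 edge.

Now the product, `N#C[C@H]1[O+:8]=[C-:9]C[CH2:6]1`. The former H9 sits on C6, the C9-C6 link is gone, and what remains is a five-membered ring. C9 is drawn with a negative formal charge, O8 with a positive one, and a double bond stands between them. Read as bond changes: C9-H9 breaks, C6-H9 forms, C9-C6 breaks, and O8-C9 rises to a double bond. At the saddle point H9, C9 and C6 form a three-membered ring of reacting atoms, and O8-C9 lies outside it.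

The saddle point and the minima on both sides were optimised at B3LYP-D3(BJ)/def2-SVP; the other levels are single points on those structures. What does the dispersion term do to the barrier? What does going to the other level do to it? How high is the barrier at each?

Convention before any energy: barriers are counted from the minimum at the reactant end of the path; unless something else is named they are given in electronic energy, in the gas phase, at B3LYP-D3(BJ)/def2-SVP.

Dispersion term to begin with: at B3LYP-D3(BJ)/def2-SVP, in electronic energy, the D3(BJ) dispersion term moves the barrier, counted from the minimum at the reactant end of the path, by 0.3 kcal/mol, which counts as about the same. Then the change of level: set against B3LYP-D3(BJ)/def2-SVP, ωB97M-V/def2-TZVP//B3LYP-D3(BJ)/def2-SVP lowers the barrier, counted from the minimum at the reactant end of the path, by 1.9 kcal/mol, both in electronic energy in the gas phase.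

The barriers themselves, for H9 moving across while the shared edge opens: keeping the structures of the saddle point and of the minima on both sides as B3LYP-D3(BJ)/def2-SVP gave them, the barrier in electronic energy above the minimum at the reactant end of the path in the gas phase is 61.1 kcal/mol at B3LYP-D3(BJ)/def2-SVP, 61.4 kcal/mol at B3LYP/def2-SVP and 59.2 kcal/mol at ωB97M-V/def2-TZVP.

Reaction energies get their own paragraph. The geometry's own level gives a 6.8 kcal/mol reaction energy in electronic energy between the minima at the two ends of the path at B3LYP-D3(BJ)/def2-SVP in the gas phase. With the dispersion term left out the calculation has a 7.3 kcal/mol reaction energy in electronic energy between the minima at the two ends of the path at B3LYP/def2-SVP//B3LYP-D3(BJ)/def2-SVP in the gas phase. The remaining single point comes to a 7.7 kcal/mol reaction energy in electronic energy between the minima at the two ends of the path at ωB97M-V/def2-TZVP//B3LYP-D3(BJ)/def2-SVP in the gas phase.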